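The bonds to make and break can be read from `C[C@H](c1ccc(Br)cc1)[CH:9]=[O+:6][BH3-:3]>>C[C@H](c1ccc(Br)cc1)[CH2:9][O:6][BH2:3]`: H3-C9 forms and B3-H3 breaks. As drawn, from left to right, this step is a hydride shift from boron to carbon in the Lewis adduct of a borane and a carbonyl compound. On the left stands an aldehyde whose carbonyl oxygen, O6, carries a borane. C9 is the carbonyl carbon: it holds one hydrogen of its own and is double-bonded to O6. B3 holds three hydrogens, H3 among them, and its fourth bond goes to O6. The drawing puts a formal plus charge on O6 and a formal minus charge on B3. The carbon next to C9 is a stereocentre, and it bears a methyl group, a hydrogen and a benzene ring with a bromine para to the point of attachment. On the right stands a neutral alkoxyborane. H3 passes from B3 to C9, and C9-O6 drops to a single bond. C9 is now a methylene carbon with two hydrogens, bonded to the stereocentre and to O6. O6 is a plain ether-type oxygen between C9 and B3, with no formal charge. B3 is left with two hydrogens and no formal charge. Electronic energies in the gas phase are used throughout; reaction energies are differences between the reactant and the product, each at its lowest located minimum; both levels are run on one set of geometries, from B3LYP-D3(BJ)/def2-SVP. From M06-2X/def2-TZVP to ωB97M-V/def2-TZVP this step's reaction energy goes from -41.5 kcal/mol to -38.9 kcal/mol, a shift of +2.6 kcal/mol. In this class, with 253 steps counted, the shift has a median of +2.2 kcal/mol, eight of ten from +1.8 kcal/mol to +2.6 kcal/mol; this step is among those counted and lies at the upper end of that span. On a further step of the class, the estimate of the reaction energy at ωB97M-V/def2-TZVP is the value at M06-2X/def2-TZVP plus 2.2 kcal/mol, give or take 0.4 kcal/mol, as far as that span reaches from the median; the margin is on the shift between the two levels alone, not on how accurate either level is. For this step the rule yields -41.5 kcal/mol plus 2.2 kcal/mol, that is -39.3 kcal/mol, where ωB97M-V/def2-TZVP gives -38.9 kcal/mol; the difference, 0.4 kcal/mol, is inside the margin.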